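The cyclopentyl member: `C[C@@:7]1([CH:4]=O)[CH:1]=[CH:8][CH:3]=[C:9]1C1CCCC1>>C[C:7]1=[CH:1][CH:8]=[CH:3][C@:9]1(C1CCCC1)[CH:4]=O`. The 2-methoxyphenyl member: `COc1ccccc1[C:9]1=[CH:3][CH:8]=[CH:1][C@@:7]1(C)[CH:4]=O>>COc1ccccc1[C@:9]1([CH:4]=O)[CH:3]=[CH:8][CH:1]=[C:7]1C`. The pair shown is made of two reactions of a single class: from left to right as drawn, a [1,5]-sigmatropic shift of an acyl group around a cyclopentadiene ring each time.

The same skeleton serves both reactions: a five-membered carbon ring made up of C7, C1, C8, C3 and C9, carrying a methyl group and a formyl group whose carbon is C4. On the left-hand side of each reaction, C7 holds both of these groups and has four single bonds, and C9 is a ring carbon with one substituent. On the right-hand side, C7 holds the methyl group alone, and C9 has four single bonds and carries the formyl group beside its substituent. The right-hand side has the new bond C4-C9, and C4-C7 is lost. In the ring, C7-C1 rises to a double bond and C3-C8 rises to a double bond, while C9-C3 drops to a single bond and C8-C1 drops to a single bond.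

One group differs, the substituent on C9: a saturated five-membered ring in the cyclopentyl member, and a benzene ring in the 2-methoxyphenyl member, with its methoxy group on the ring carbon next to the one bonded to C9. On both sides of both reactions, this group is bonded directly to C9, an atom whose bonds change.

Which member has the lower, that is the more negative, reaction energy is said only for differences above 1.0 kcal/mol; reactants and products keep the structures optimised at B3LYP-D3(BJ)/def2-SVP, at whichever level their energy is computed; one definition serves both members: right-hand side less left-hand side, taken between the reactant and the product, each at its lowest located minimum; the reaction energies compared are electronic ones, for the gas phase. The cyclopentyl member has a reaction energy of -0.9 kcal/mol at B3LYP-D3(BJ)/def2-SVP, the 2-methoxyphenyl member one of 6.3 kcal/mol; the difference comes to 7.2 kcal/mol, and the lower value belongs to the cyclopentyl member. Taken at B3LYP-D3(BJ)/def2-TZVP, the reaction energy is -0.7 kcal/mol in the cyclopentyl member's case and 5.7 kcal/mol in the 2-methoxyphenyl member's: the cyclopentyl member is lower in reaction energy by 6.4 kcal/mol. Run the 2-methoxyphenyl member's reaction forwards and the cyclopentyl member's backwards, on paper: the energy of that exchange is the 2-methoxyphenyl member's reaction energy less the cyclopentyl member's. The shifts from B3LYP-D3(BJ)/def2-SVP to B3LYP-D3(BJ)/def2-TZVP are +0.2 kcal/mol (the cyclopentyl member) and -0.6 kcal/mol (the 2-methoxyphenyl member); the difference reads +7.2 kcal/mol at B3LYP-D3(BJ)/def2-SVP and +6.4 kcal/mol at B3LYP-D3(BJ)/def2-TZVP and so changes by 0.8 kcal/mol. The count for this class covers 155 pairs built from 129 reactions: by size, reaction energies shift by 0.5 kcal/mol in the median and differences change by 0.2 kcal/mol; eight in ten differences change by no more than 0.5 kcal/mol; a lower member can be named at B3LYP-D3(BJ)/def2-SVP in 78 pairs: at B3LYP-D3(BJ)/def2-TZVP the same member is lower in 73, the other in none, and the call is too close in 5; that count includes this pair. For one more pair from the class, take the difference at B3LYP-D3(BJ)/def2-TZVP to be its value at B3LYP-D3(BJ)/def2-SVP: within 0.5 kcal/mol of that value eight times out of ten; the ranking is kept in 73 of 78 ranked pairs; for a single reaction energy the median shift is 0.5 kcal/mol, two times the difference's 0.2 kcal/mol or more; whether either level is right in itself, these counts do not say. Carried over unchanged, this pair's difference would be off by 0.8 kcal/mol, outside the 0.5 kcal/mol allowed; at B3LYP-D3(BJ)/def2-SVP as at B3LYP-D3(BJ)/def2-TZVP, the lower reaction energy belongs to the cyclopentyl member.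

How often such an estimate holds was counted on some computed cases of the class; for further cases it may hold less often.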